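The reaction is `CO[C:5](C)=[C:3]=O.C1C[CH:7]=[CH:6]1>>CO[C@:5]1(C)[C:3](=O)[C@H:6]2CC[C@@H:7]12`. One partner is a ketene whose substituted carbon carries a methoxy group and a methyl group; the other is cyclobutene, a four-membered ring with one double bond. As drawn, C5-C7 forms and C3-C6 forms, so a cyclobutanone ring closes, fused to the ring of the alkene. In the calculation, where the path begins, the two partners lie side by side in one complex.

The IAO charges on the labelled atoms, at B3LYP-D3(BJ)/def2-SVP, in e, each at the reactant end of the path, at the transition state and at the product end: C5 0.00, 0.08, 0.17; C3 0.38, 0.26, 0.36; C6 -0.15, -0.11, -0.17; C7 -0.14, -0.04, -0.11. C3 is the central carbon of the ketene, held between the carbonyl oxygen and the carbon that bears the methoxy group; the largest shift toward negative charge among the labelled atoms on the way to the transition state is C3's: 0.12 e.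

Again reactant end, transition state, product end of the path: the Wiberg orders (IAO basis, at B3LYP-D3(BJ)/def2-SVP) of the bonds that change: C5-C7 0.00, 0.14, 0.96; C3-C6 0.01, 0.49, 0.96; C5-C3 1.65, 1.43, 0.90; C6-C7 1.89, 1.34, 0.97. C3-C6 joins the ketene's carbonyl carbon to one end of the cyclobutene double bond, and C5-C7 joins the carbon bearing methoxy and methyl to the other end; among the bonds that form or break the one furthest along at the transition state is C3-C6, which forms, at 51% of its change in bond order; the one least far along is C5-C7, which forms, at 14%. A synchronicity of 1 would mean that the bonds that form or break (C5-C7 and C3-C6) have all gone through the same share of their change in bond order at the transition state; it is 0.44, and the bonds that only change their order are not counted in it. C3-C6 makes up 97% of the stretching of the two forming bonds in the transition state's imaginary mode (233i cm-1): the largest share. In the product C3 is the ring ketone carbon, bonded to C5 on one side and to C6 on the other. Reactant end of the path, transition state, product end: in that order, the sum of the Wiberg orders of the changing bonds that end at one atom: C3 (C3-C6 and C5-C3): 1.66, 1.92, 1.86, the transition state's neither the lowest nor the highest of the three by as much as 0.10. For the closure of the cyclobutanone ring from ketene and cyclobutene the computed path has an 8.7 kcal/mol barrier in electronic energy above the separated molecules at ωB97M-V/def2-TZVP//B3LYP-D3(BJ)/def2-SVP in the gas phase.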